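Which bonds have to be made and broken in `CC(C)(C)[N+:1](=[CH2:2])[O-:6].C[Se][CH:9]=[CH2:3]>>C[Se][C@H:9]1[O:6][N:1](C(C)(C)C)[CH2:2][CH2:3]1`, and how high is the barrier of this step?

The step drawn here, read from left to right, is a 1,3-dipolar cycloaddition of a nitrone to an alkene.

Start with the bonds between the two molecules: C2-C3 forms, joining the nitrone's carbon to the alkene's methylene end, and O6-C9 forms, joining the nitrone's oxygen to the alkene's other carbon. The drawing shows no bond that breaks. C2-N1 drops to a single bond, and C3-C9 drops to a single bond. The dipole is the nitrone `[CH2:2]=[N+:1]([O-:6])C(C)(C)C`. Its C2 is a methylene end, double-bonded to N1. N1 carries a formal positive charge and a tert-butyl group, and O6, bonded to N1, carries a formal negative charge. The alkene is `[CH2:3]=[CH:9][Se]C`. Its C3 is a methylene end, and C9 bears one hydrogen and the methylseleno group. The product `C[Se][C@@H:9]1[CH2:3][CH2:2][N:1](C(C)(C)C)[O:6]1` is a five-membered ring of C9, O6, N1, C2 and C3, with no formal charges. C2 and C3 are methylene groups in that ring, and C9 is drawn as a stereocentre.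

The geometries are those optimised in the gas phase, and a solvent model enters by single-point energies on them; every barrier is taken from the separated molecules; one level serves throughout, B3LYP-D3(BJ)/def2-SVP, and the energies are electronic. This step's numbers are for its endo transition state. In the gas phase this step's barrier is 6.5 kcal/mol; in a conductor-like polarizable continuum model of toluene it is 8.6 kcal/mol, a shift of +2.1 kcal/mol with the change of medium. Among the steps counted for the class, 489 in all, a median shift of +1.6 kcal/mol is found, and a span of +0.9 kcal/mol to +2.4 kcal/mol for eight of ten; this step, itself counted, lies within that span. Turning to a further step of this class, its barrier in the gas phase plus 1.6 kcal/mol stands for the one in the conductor-like model of toluene, in most cases within 0.8 kcal/mol, the span's greatest distance from the median; what the margin covers is the shift's spread among the counted steps, not a model's error. This step's barrier by the rule is 6.5 kcal/mol plus 1.6 kcal/mol, which is 8.1 kcal/mol, beside 8.6 kcal/mol computed in the conductor-like model of toluene; the gap, 0.5 kcal/mol, lies inside the margin; had nothing been added, 2.1 kcal/mol would lie between the two.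

How often such an estimate holds was counted on some computed cases of the class; for further cases it may hold less often.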